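`N#Cc1cccc(/[CH:8]=[CH:1]/[O:9][CH2:6][C:3]#[CH:2])c1>>N#Cc1cccc([C@@H:8]([CH:2]=[C:3]=[CH2:6])[CH:1]=[O:9])c1`

`c1ccc(O/[CH:8]=[CH:1]/[O:9][CH2:6][C:3]#[CH:2])cc1>>c1ccc(O[C@@H:8]([CH:2]=[C:3]=[CH2:6])[CH:1]=[O:9])cc1`

Read from left to right, both reactions drawn here are of one class: each is a propargyl Claisen-type [3,3]-sigmatropic rearrangement to an allene.

The single change between the two structures is the group on C8: the 3-cyanophenyl member carries a benzene ring with a cyano group at its meta position, and the phenoxy member carries a phenyl ring joined to C8 through an oxygen atom. This group stands directly on a reacting atom, C8, which gains a bond; the cyano group lies further off, on the ring. All other atoms of the reacting chain are the same in both members. Each reactant is an ether: O9 links C1 to the methylene carbon C6. C1 is double-bonded to C8, and C6 bears the alkyne carbon C3, whose triple bond ends at the terminal carbon C2. In both reactions C8-C2 forms and O9-C6 breaks, and the reacting atoms form a ring of six atoms at the transition state. C1-O9 rises to a double bond, C8-C1 drops to a single bond, C6-C3 rises to a double bond, and C3-C2 drops to a double bond. Each product is an aldehyde with C1 as its carbonyl carbon and O9 as its carbonyl oxygen. Its C8 is a stereocentre bearing one hydrogen, the varied group, C1 and the allene chain C2, C3, C6, which ends in a methylene group.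

Electronic energy and the gas phase apply to every barrier here; no structure is optimised anew for either level: the geometries are those of B3LYP-D3(BJ)/def2-SVP; gaps of 1.0 kcal/mol or less are left uncalled; the zero of both barriers is the reactant at its lowest located minimum.

The 3-cyanophenyl member's barrier stands at 27.1 kcal/mol and the phenoxy member's at 24.0 kcal/mol at B3LYP-D3(BJ)/def2-SVP; the gap is 3.1 kcal/mol, and the lower barrier is the phenoxy member's.

At B3LYP-D3(BJ)/def2-TZVP the barrier is 25.6 kcal/mol for the 3-cyanophenyl member and 22.5 kcal/mol for the phenoxy member, a gap of 3.1 kcal/mol with the phenoxy member as the lower.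

Between B3LYP-D3(BJ)/def2-SVP and B3LYP-D3(BJ)/def2-TZVP the two barriers move by -1.5 kcal/mol (the 3-cyanophenyl member) and -1.5 kcal/mol (the phenoxy member); the gap, the phenoxy member's barrier less the 3-cyanophenyl member's, stays at -3.1 kcal/mol: unchanged to the tenth.

With 79 pairs of 54 reactions of this class counted, the median size of a barrier's move is 1.2 kcal/mol, that of a gap's move 0.3 kcal/mol; 0.4 kcal/mol or less is the move of eight gaps in ten; the order that is called at B3LYP-D3(BJ)/def2-SVP, in 64 pairs, stands at B3LYP-D3(BJ)/def2-TZVP in 64, is turned round in none and is too close to call in none; the count takes in this pair too.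

Where a further pair of the class comes in, the gap at B3LYP-D3(BJ)/def2-TZVP is usually found within 0.4 kcal/mol of the gap at B3LYP-D3(BJ)/def2-SVP; a single barrier is another matter: its median move, 1.2 kcal/mol, is at least twice the gap's, 0.3 kcal/mol; how true either level is lies outside these numbers.

This pair's own move of the gap, 0.0 kcal/mol, lies within the 0.4 kcal/mol that covers eight cases of ten; the phenoxy member has the lower barrier at B3LYP-D3(BJ)/def2-SVP and at B3LYP-D3(BJ)/def2-TZVP alike: the order holds.

How often such an estimate holds was counted on some computed cases of the class; for further cases it may hold less often.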